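The step `CCc1ccc[n:9][c:7]1[N:3]=[N+:6]=[N-:5]>>CCc1ccc[n:9]2[c:7]1[n:3][n:6][n:5]2` has one bond to make, N9-N5, and as drawn none to break. As drawn, from left to right, this step is an azide-tetrazole ring closure. The azide chain runs N3, N6, N5 and is attached to C7 through N3. N9 is the ring nitrogen bonded to C7, and the ethyl group stands on the other ring carbon next to C7. Once N5 is bonded to N9, a new five-membered ring is closed, made of N9, C7, N3, N6 and N5, and it shares the N9-C7 bond with the six-membered ring. The atoms of C7-N3 and N6-N5 stay bonded on both sides of the drawing.

The saddle point and the minima on both sides were optimised at B3LYP-D3(BJ)/def2-SVP, in gas phase. Every other level in this case is a single point on those structures. What does it cost to bring N5 to N9? Does the closed ring lie below the open azide or above it? And how far do the answers differ from one level to another?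

Unless something else is named, an energy here is an electronic energy at B3LYP-D3(BJ)/def2-SVP in the gas phase, and a barrier is counted from the reactant at its lowest located minimum. The passage from the azide over the saddle point carries a barrier of 19.5 kcal/mol in electronic energy above the reactant at its lowest located minimum at B3LYP-D3(BJ)/def2-SVP in the gas phase. For the two sides of the step the calculation finds a reaction energy of -0.3 kcal/mol in electronic energy between the separate, relaxed molecules of the two sides at B3LYP-D3(BJ)/def2-SVP in the gas phase.

The first change of level concerns the basis set alone, with single points on the same structures. The azide now meets a barrier of 16.9 kcal/mol in electronic energy above the reactant at its lowest located minimum at B3LYP-D3(BJ)/6-31G(d)//B3LYP-D3(BJ)/def2-SVP in the gas phase. The two sides of the step come to a reaction energy of -3.8 kcal/mol in electronic energy between the separate, relaxed molecules of the two sides at B3LYP-D3(BJ)/6-31G(d)//B3LYP-D3(BJ)/def2-SVP in the gas phase. Set against B3LYP-D3(BJ)/def2-SVP, B3LYP-D3(BJ)/6-31G(d)//B3LYP-D3(BJ)/def2-SVP lowers the barrier, counted from the reactant at its lowest located minimum, by 2.6 kcal/mol, both in electronic energy in the gas phase.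

The second change concerns the dispersion term alone: the remaining level has the basis set of the one before and leaves that term out. The azide here meets a barrier of 17.4 kcal/mol in electronic energy above the reactant at its lowest located minimum at B3LYP/6-31G(d)//B3LYP-D3(BJ)/def2-SVP in the gas phase. Across the step stands a reaction energy of -3.3 kcal/mol in electronic energy between the separate, relaxed molecules of the two sides at B3LYP/6-31G(d)//B3LYP-D3(BJ)/def2-SVP in the gas phase. Set against B3LYP-D3(BJ)/def2-SVP, B3LYP/6-31G(d)//B3LYP-D3(BJ)/def2-SVP lowers the barrier, counted from the reactant at its lowest located minimum, by 2.0 kcal/mol, both in electronic energy in the gas phase.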